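On seeing `C/[C:7]([C:6](=O)[CH3:3])=[C:9](/C)N` and `C[C:7](=[C:6]=O)[C:9](C)(N)[CH3:3]`, the forecaster thought of a shift of a methyl group across three carbon atoms. As drawn, the methyl carbon C3 is bonded to the carbonyl carbon C6 of the reactant. C6 is joined to C7, and C7 is joined by a double bond to C9, the carbon that carries the amino group. In the product C3 sits on C9, which is now a saturated carbon with an amino group and two methyl groups. C6 keeps its oxygen and is doubly bonded to C7.

The forecaster pictured C3 bridging C6 and C9 across C7, partly bonded to both ends. It reasoned that a thermal migration of this kind would lack a favourable orbital pathway, and that the migrating carbon would have to become hypercoordinate in the bridge. The barrier should therefore be very high by its nature. The forecaster thought that the amino group would soften this somewhat, so that the methyl group could travel toward C9 with some carbanion character. The forecaster judged that the product would lie above the conjugated reactant in energy. It reasoned that the transition state should then come late. The old link from C3 to C6 was expected to be strongly stretched. The new contact from C3 to C9 was expected to be the shorter of the two distances.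

In the calculation the path runs in one stage, and the reacting atoms C3, C6, C7 and C9 form a ring of four atoms at the saddle point, which has a single imaginary frequency of 587i cm-1. The geometry comes before any energy. For the new bond the optimised structure shows C3-C9 measuring 2.24 Å at the transition state, against C3-C9 measuring 1.54 Å at the product end of the path. The blind forecast of 2.05 Å for C3-C9 at the transition state is 0.19 Å shorter than the calculated value. The bond to the carbonyl carbon starts with C3-C6 measuring 1.53 Å at the reactant end of the path, and the saddle point has C3-C6 measuring 2.01 Å at the transition state. On this distance, the forecast of 2.15 Å for C3-C6 is 0.14 Å longer than the calculated value and counts as a hit. The guess that C3-C9 would be the shorter of the two distances at the transition state does not hold.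

How far has each bond come at that point? A convention is needed here: by bond order is meant the Wiberg bond order in the IAO basis, by charge the IAO charge, at B3LYP-D3(BJ)/def2-SVP. On that scale C3-C9 stands at 33% of its change in bond order at the transition state, and C3-C6 stands at 55% of its change in bond order. For the pair, the two forming and breaking bonds have made 44% of their change in bond order on average. The two bonds of the backbone show a C6-C7 bond order of 1.51 and a C7-C9 bond order of 1.03. As to where the saddle point lies on the path, the blind forecast that the transition state would be late does not hold: the saddle point is central.

The height of the climb remains. For the energies, barriers are counted from the minimum at the reactant end of the path; unless something else is named they are given in electronic energy, in the gas phase, at M06-2X/def2-TZVP//B3LYP-D3(BJ)/def2-SVP. The product end of the path comes with an 11.8 kcal/mol reaction energy in electronic energy between the minima at the two ends of the path at M06-2X/def2-TZVP//B3LYP-D3(BJ)/def2-SVP in the gas phase. Two other functionals were applied to the same structures. One yields a 68.8 kcal/mol barrier in electronic energy above the minimum at the reactant end of the path at B3LYP-D3(BJ)/def2-SVP in the gas phase. The other yields a 70.2 kcal/mol barrier in electronic energy above the minimum at the reactant end of the path at ωB97M-V/def2-TZVP//B3LYP-D3(BJ)/def2-SVP in the gas phase. The reference treatment returns a 71.6 kcal/mol barrier in electronic energy above the minimum at the reactant end of the path at M06-2X/def2-TZVP//B3LYP-D3(BJ)/def2-SVP in the gas phase. The blind forecast of 60.0 kcal/mol for the barrier in electronic energy above the minimum at the reactant end of the path at M06-2X/def2-TZVP//B3LYP-D3(BJ)/def2-SVP in the gas phase lies 11.6 kcal/mol under the calculated value.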